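`C[C:4](C)=[S+:6][O-:8].COC(OC)[C:7]#[CH:9]`

Two methyl groups sit on C4, the carbon of the sulfine, and next to it stands S6, which carries a formal positive charge and is bonded to O8, which carries a formal negative charge. On the alkyne, C9 is the terminal carbon with one hydrogen, and C7 bears a carbon that holds one hydrogen and two methoxy groups: `C[C:4](C)=[S+:6][O-:8].COC(OC)[C:7]#[CH:9]>>COC(OC)[C:7]1=[CH:9][O:8][S:6][C:4]1(C)C`. The step drawn here, read from left to right, is a 1,3-dipolar cycloaddition of a sulfine (a thiocarbonyl oxide) to an alkyne. The sulfine offers the chain of C4, S6 and O8, and the two alkyne carbons, C7 and C9, bond to its two ends. Two bonds form: C4-C7 joins the sulfine carbon to the substituted alkyne carbon, and O8-C9 joins the oxygen to the terminal alkyne carbon. C4-S6, drawn double in the sulfine, drops to a single bond in the product. C7-C9, drawn triple in the alkyne, is a double bond in the product. The product holds a five-membered ring of C4, S6, O8, C9 and C7, and its drawing has no formal charges. The barriers told here are electronic energies, all at B3LYP-D3(BJ)/def2-SVP; as its zero a barrier has the separated molecules; nothing was optimised in a solvent model: the gas-phase geometries are kept, and the energy in such a model is computed on them as they are. This step's barrier stands at 11.0 kcal/mol in the gas phase and at 15.2 kcal/mol in a conductor-like polarizable continuum model of acetonitrile, a shift of +4.2 kcal/mol with the change of medium. In the class as counted, 695 steps, the barrier shifts by a median of +3.1 kcal/mol, in eight of ten steps by +1.5 kcal/mol to +4.2 kcal/mol; this step is one of the counted; it lies at the upper edge of that span. Should a further step of the class come up, its barrier in the gas phase plus 3.1 kcal/mol stands for the one in the conductor-like model of acetonitrile, the margin being 1.6 kcal/mol, the farthest that the span runs from its median; the margin is as wide as the shift scatters in the class and says nothing of a model's accuracy; the margin of this class is larger than half of its median shift (1.6 kcal/mol against 3.1 kcal/mol): in eight of ten counted steps the barrier shifts the same way, by +1.5 kcal/mol at one end and +4.2 kcal/mol at the other. Carried out on this step, the rule gives 11.0 kcal/mol plus 3.1 kcal/mol, that is 14.1 kcal/mol, beside 15.2 kcal/mol computed in the conductor-like model of acetonitrile, and that leaves 1.1 kcal/mol, inside the margin; without the 3.1 kcal/mol of the rule the gap is 4.2 kcal/mol. The def2-SVP basis is too small for the bonds of oxidised sulfur. This step's gas-phase barrier is better taken from ωB97M-V/def2-TZVP, which on the same geometries gives 21.9 kcal/mol.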